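The one bond to be made in `O=[C:4]=[CH:5]/[CH:9]=[CH:3]\[CH:2]=[CH:7]\c1ccoc1>>O=[C:4]1[CH:5]=[CH:9][CH:3]=[CH:2][C@H:7]1c1ccoc1` is C4-C7, and no bond has to be broken outright: every other change is a change of order along the carbon chain. The left end of the reactant is a ketene: oxygen is doubly bonded to C4, and C4 is doubly bonded to C5. From C5 the chain runs by a single bond to C9, by a double bond to C3, by a single bond to C2 and by a double bond to C7, which carries a hydrogen and a furan ring bonded through its beta carbon. The C9-C3 double bond is drawn cis, with C5 and C2 on the same side of it. The six carbons C4, C5, C9, C3, C2 and C7 form an unbranched chain with C4 and C7 at its ends, so joining those two closes a six-membered ring. The chain has three carbon-carbon double bonds, and the ring as drawn has two. The third pair of electrons goes into the new bond, C4-C7. Read bond by bond, C4-C5 drops to a single bond, C5-C9 rises to a double bond, C9-C3 drops to a single bond, C3-C2 rises to a double bond and C2-C7 drops to a single bond. C4 keeps its double bond to oxygen and becomes a ring ketone carbon, bonded to C5 and C7. C7 ends up with four single bonds, to C2, C4, its hydrogen and the furan ring, and it is a stereocentre in the product as drawn. No hydrogen moves: C5, C9, C3, C2 and C7 each carry one on both sides of the arrow, and C4 carries none. The furan ring is drawn alike on both sides, and both structures are neutral, with no formal charge on any atom. How high is the saddle point on the way from the open chain to the ring?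

Each number in a solvent rests on single points at the gas-phase geometries, in electronic energy at B3LYP-D3(BJ)/def2-SVP, and is set against the gas phase; the barrier is counted from the minimum at the reactant end of the path; up to 0.5 kcal/mol counts as about the same. The calculation gives the ring closure a barrier of 6.5 kcal/mol in the gas phase. With the conductor-like model, acetonitrile lowers the barrier by 0.2 kcal/mol; toluene lowers it by 0.1 kcal/mol: both count as about the same as in the gas phase. With SMD, acetonitrile lowers the barrier by 0.2 kcal/mol; toluene lowers it by 0.1 kcal/mol: both count as about the same as in the gas phase. The conductor-like model and SMD lie within 0.5 kcal/mol of each other in the barrier, for each solvent. By charge is meant the IAO charge. The labelled atoms are the six carbons of the chain as drawn, C4, C5, C9, C3, C2 and C7: at them C4-C7 forms, C5-C9 and C3-C2 each rise to a double bond, and C4-C5, C9-C3 and C2-C7 each drop to a single bond. Signs aside, the labelled atoms bear 0.13 e less charge at the transition state than at the reactant end of the path. Of every 100 steps computed alike whose labelled atoms bear over 0.10 e less charge, signs aside, at the transition state, acetonitrile in the conductor-like model lowers the barrier in 31, leaves it about the same in 35 and raises it in 34: this step is one of the 35 with about the same barrier; in SMD acetonitrile leaves this step's barrier about the same.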